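Here is the problem as it is set. Take the reaction `C[CH-:2][NH+:3]=[CH2:6].C/[CH:5]=[CH:8]\N>>C[CH:5]1[CH2:6][NH:3][CH:2](C)[CH:8]1N`, in which `[CH2:6]=[NH+:3][CH-:2]C` and `C/[CH:5]=[CH:8]\N` give the single product `C[CH:5]1[CH2:6][NH:3][CH:2](C)[CH:8]1N`. How high is the barrier, and which of the two new carbon-carbon bonds, C5-C6 or C8-C2, is further along at the transition state? The convention for the answer is this: barriers are counted from the separate reactants, each as the data set optimised it on its own; unless something else is named they are given in electronic energy, in the gas phase, at B3LYP-D3/TZVP. The energies are the RGD1 data set's own, at B3LYP-D3/TZVP; the set assigned the saddle point to this reaction with a trained classifier and reports no path followed from it at a DFT level; bond orders and charges are ours, at B3LYP-D3(BJ)/def2-SVP on the data set's geometries.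

Now the solution, and you begin with the drawings. What do you see in the three-atom reactant? C2 carries a methyl group and a formal negative charge, N3 carries a hydrogen and a formal positive charge, and C6 is a methylene end. What about the alkene? C8 carries the amino group, C5 carries a methyl group, and the two substituents are drawn cis. In the product C8-C2 forms and C5-C6 forms, so a ring of five atoms closes: C2, N3, C6, C5 and C8. The reacting atoms make up that same ring of five at the saddle point. In the product N3 is a neutral ring amine, and N3-C6 and C8-C5 each drop to a single bond.

How high would you put the barrier with only the drawings in hand? The forecaster reasoned that an ylide of this kind pairs well with electron-poor alkenes. It thought that an amino-substituted alkene is the opposite sort of partner, so the barrier should sit above that of an activated alkene. The forecaster argued that the ylide's big frontier coefficients would keep the barrier from climbing further.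

For this case the calculation gives an 8.3 kcal/mol barrier in electronic energy at B3LYP-D3/TZVP in the gas phase (above the separate reactants, each as the data set optimised it on its own). On the barrier: the blind forecast of 14.0 kcal/mol for the barrier in electronic energy at B3LYP-D3/TZVP in the gas phase (above the separate reactants, each as the data set optimised it on its own) was 5.7 kcal/mol too high. What lies on the other side of the saddle point? The calculation gives a reaction energy in electronic energy at B3LYP-D3/TZVP in the gas phase (between the molecules of the two sides, each as the data set optimised it on its own) that comes to -52.4 kcal/mol. For the way back it gives a reverse barrier in electronic energy at B3LYP-D3/TZVP in the gas phase (above the product as the data set optimised it on its own) that comes to 60.7 kcal/mol.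

Next question: how do the two new bonds compare at the saddle point? The forecaster reasoned that the methylene end and the methyl-bearing alkene carbon are the least encumbered pair. It thought that this alkene carbon is the nucleophilic one and that the methylene end is the more electrophilic terminus of the ylide. One bond, C5-C6, was therefore expected to be ahead and the shorter of the two. The forecaster judged that C8-C2 joins two substituted carbons, so it should be the longer contact.

At the saddle point the calculation shows lengths of 2.37 Å for C8-C2 and 2.40 Å for C5-C6 at the transition state. On the first of these distances: the forecast of 2.52 Å for C8-C2 was 0.15 Å too long, which counts as a hit. On the second: the forecast of 2.20 Å for C5-C6 was 0.20 Å too short.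

Distances are one measure; what do the bond orders say? A word on definitions: bond orders are Wiberg bond orders in the IAO basis and charges are IAO charges, at B3LYP-D3(BJ)/def2-SVP on the data set's geometries. On the two new bonds: the bond order of C8-C2 at the transition state, 0.30, and that of C5-C6, 0.31, are about the same. On how far each has come: C8-C2 has made 31% of its change in bond order at the transition state, and C5-C6 has made 32% of its change in bond order. The alkene bond shows a C8-C5 bond order of 1.55. And where does that place the saddle point? This is an early transition state.

In short: a barrier of 8.3 kcal/mol in electronic energy at B3LYP-D3/TZVP in the gas phase (above the separate reactants, each as the data set optimised it on its own); C5-C6 and C8-C2 equally far along at the transition state.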